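The drawing to read is `O1[C@H]([C:3](C(=O)c2c1cccc2)=[CH2:1])c1c2ccccc2ccc1.C1CCCC[CH:2]1>>O1[C@H]([C:3]([CH2:1][CH:2]2CCCCC2)C(=O)c2ccccc12)c1cccc2c1cccc2`. C1 is a methylene carbon that carries two hydrogens and no other group. Its double-bond partner, C3, is a ring atom with two neighbours of note: on one side the ketone carbon, which is joined to the benzene ring, and on the other a ring carbon that bears the naphthyl group and the ring oxygen. C2 is the radical carbon of the cyclohexyl radical, and it carries one hydrogen and two ring carbons.

The change drawn is an attack of a carbon radical at the methylene end of an alkene that bears a carbonyl group. One new bond forms, C1-C2, and C1-C3 falls to a single bond. In the product the radical centre is drawn on C3, between the ketone carbon and the ring carbon bearing the naphthyl group.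

How far apart are C1 and C2 in the transition structure? And how much has the double bond stretched there? The new bond shows C1-C2 of length 2.39 Å at the saddle point and C1-C2 measuring 1.55 Å in the path's last minimum. For the double bond, the computation gives a C1-C3 separation of 1.33 Å at the path's reactant end, C1-C3 measuring 1.35 Å in the transition state and C1-C3 measuring 1.49 Å at the path's product end.

What does reaching that geometry cost, and where does the step finish in energy? For these questions, the zero is the partners' complex, with gas-phase electronic energy. Behind the structures and energies stands a neural network potential named OrbMol v2. Joining the cyclohexyl radical to the substrate comes with a 2.4 kcal/mol barrier. For the step as a whole, the calculation yields a -29.0 kcal/mol reaction energy from one end of the path to the other. A single arrangement and conformer of the partners was followed, and a lower one is not ruled out. The potential approximates ωB97M-V with def2-TZVPD.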